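How high is the barrier to swinging the piperidine end of this molecule around its carbonyl? Here is the shape to keep in front of us: `c1(OC(F)(F)F)ccc(NC(=O)NC2C[CH2:4][N:2]([CH2:3]C2)[C:1](=[O:6])[c:5]2c(C)cco2)cc1`. A furan ring carries a methyl group on one carbon and, on its neighbour C5, the carbonyl carbon C1, whose oxygen is O6. C1 is bonded to N2, the piperidine nitrogen, and the ring methylenes C3 and C4 sit on either side of N2. The far carbon of that ring bears a urea arm, which ends in a benzene ring with a trifluoromethoxy group opposite the urea. The moving part is C1-N2. The motion is a turn about the carbon-nitrogen bond of a tertiary amide. In the form it leaves C3 stands on the side of O6, and in the form it reaches C4 does. The origin of the energies and coordinates is a neural network potential, OrbMol v2.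

A forecaster was given the drawing, the kind of step and a note on the starting form, and no number, and it began from the nitrogen feeding electrons into the carbonyl, reckoning the barrier as the cost of losing that donation. It took a plain dialkyl amide as its yardstick, then judged that the electron-rich furan at C5 competed with N2 in feeding the carbonyl and weakened the donation, with the pull of the ring oxygen offsetting this only slightly. It also reasoned that the methyl group next to C5 crowded C3 and C4 in the planar amide and raised the starting form, and that this crowding eased at the saddle once the piperidine stood perpendicular to the carbonyl plane, which placed its barrier below the yardstick. It held C3 and C4 to be equivalent, related by a local mirror plane through the nitrogen and the far urea-bearing carbon, and took the end to be essentially the mirror image of the start, with an energy change of almost nothing beyond conformational noise. At the saddle it pictured the nitrogen pyramidalizing and ceasing to donate, with C1-N2 stretching almost to a single bond.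

Here is what the calculation found, energies first.

Gas-phase electronic energy is meant, counted from the first minimum, except where stated. The turn costs a 15.3 kcal/mol barrier in electronic energy, with a free energy barrier of 14.4 kcal/mol at 298 K and one atmosphere (Grimme's treatment of low modes) beside it. The path started from a single starting conformer. On the barrier in electronic energy the forecaster said 14.0 kcal/mol, which is 1.3 kcal/mol too low. OrbMol v2 was fitted to ωB97M-V in def2-TZVPD. The step ends 2.1 kcal/mol above its start in electronic energy. The forecast of 0.1 kcal/mol for the end minus the start in electronic energy proved 2.0 kcal/mol too low. In free energy at 298 K the end lies at 1.4 kcal/mol against the start. The same saddle gives a return barrier of 13.2 kcal/mol in electronic energy. C3 and C4 are alike in the drawing, so any gap between the ends comes from the shape of the rest.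

Now the geometry. C1-N2 stands at 1.42 Å at the transition state, against 1.36 Å in the form it leaves and 1.36 Å in the form it reaches. On the axis at the transition state the forecaster said 1.45 Å, which is 0.03 Å too long. Follow the ring methylenes through the turn. The torsion angle O6-C1-N2-C3 moves from about 5° through 66° at the saddle to about 145°. The torsion angle O6-C1-N2-C4 is about -145° in the form it leaves, -70° at the saddle point and about -10° in the form it reaches. At the transition state both groups on N2 lean toward O6, one on each face of the carbonyl plane. The sum of the three bond angles at N2 moves from 353° through about 345° at the saddle to 354°. The carbonyl and its furan neighbour get the last look. C5-C1 turns as well on the way. At the transition state C1-C5 is 1.45 Å; it is 1.47 Å in the form it leaves and 1.47 Å in the form it reaches. C1-O6 is 1.22 Å at the saddle, against 1.23 Å in the form it leaves and 1.23 Å in the form it reaches. Only one of the two paths over the top was computed.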